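What does it cost to make the one new bond in this step? The step as drawn is `c1([c:1]c(OC)c(cc1C(=O)/C=C/c1ccc(F)cc1)C1CCN(C)CC1)OC[CH:7]=[CH2:9]>>c1c(C(=O)/C=C/c2ccc(cc2)F)c2[c:1](c(c1C1CCN(CC1)C)OC)[CH2:9][CH:7]CO2`.

What happens here is a closure of a six-membered ring by an aryl radical onto an allyl group.

Start with the reactant. C1 is a ring carbon that carries an unpaired electron and no hydrogen. One ring neighbour of C1 bears the methoxy group. The other bears the ether oxygen of the allyl group, and a methylene group joins that oxygen to C7, which is double-bonded to the terminal C9. Elsewhere on the ring sit a methylpiperidine ring and a ketone whose alkene carries a fluorophenyl group.

Now the changes that the drawing demands. C9-C1 forms. C9-C7 falls to a single bond, and the product carries its unpaired electron on C7. No bond is drawn as breaking. In the product a new ring runs from C1 through C9, C7 and the methylene group to the oxygen and back through the aromatic ring.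

Two questions about geometry come next. How long is the forming bond at the transition state, and how far has the alkene bond stretched there? The alkene has C9-C7 at 1.32 Å at the reactant end. The two bonds in question come out with C9-C1 measuring 2.26 Å at the saddle and a C9-C7 distance of 1.35 Å at the transition state. The calculation then gives the new bond and the former alkene bond a C9-C1 distance of 1.51 Å at the path's product end and a C9-C7 distance of 1.48 Å at the path's end.

That leaves the price of the step and its balance. For the energies, the zero is the reactant-side minimum, in gas-phase free energy (low modes after Grimme, at 298 K and 1 atm). OrbMol v2 (a neural network potential) produced both energies and geometries. The step needs a barrier of 9.9 kcal/mol. Its balance is a reaction energy of -32.3 kcal/mol, from the first minimum to the last. The path was traced from one starting conformer. The potential was fitted to ωB97M-V with def2-TZVPD.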